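`Fc1c(F)c(F)c([C@H:2]2[CH:3]=[CH:7][CH2:9]2)c(F)c1F`

The bonds to be made and broken all lie among C2, C3, C7 and C9 in this reaction: `Fc1c(F)c(F)c([C@H:2]2[CH:3]=[CH:7][CH2:9]2)c(F)c1F>>Fc1c(F)c(F)c(/[CH:2]=[CH:3]\[CH:7]=[CH2:9])c(F)c1F`. The step drawn here, read from left to right, is an electrocyclic ring opening of a cyclobutene.

The one bond that has to break is C2-C9, and no new pair of atoms gets joined: C2-C9 is lost, C2-C3 rises to a double bond, C7-C9 rises to a double bond, and C3-C7 drops to a single bond.

The starting material is a four-membered carbocycle carrying one aryl group. Its ring runs C2, C3, C7, C9 and back to C2, with the double bond between C3 and C7. C2 is the one stereocentre of the molecule: it bears a hydrogen and a pentafluorophenyl group, and it is bonded to C3 and C9. C3 and C7 each carry one hydrogen. C9 is a methylene group, with two hydrogens and no substituent. The aryl ring has fluorine on all five of its carbons other than the one joined to C2, so the two carbons flanking that point of attachment bear fluorine as well. The aryl ring takes no part in the bond changes, and its bond to C2 stays in place. Nothing is added or lost: reactant and product are isomers.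

The product is an open chain, with the aryl group at C2 and a methylene end at C9. Its C2-C3 double bond is drawn cis, with the aryl group and C7 on the same side, and the stereocentre at C2 is gone.

Geometries from B3LYP-D3(BJ)/def2-SVP; on them electronic energies in the gas phase, barriers from the reactant at its lowest located minimum. At M06-2X/def2-TZVP this step's barrier is 39.3 kcal/mol, at ωB97M-V/def2-TZVP 39.8 kcal/mol: a move by +0.5 kcal/mol. Over 208 steps of the class, computed alike, that change has a median of +0.3 kcal/mol; its middle eight tenths run from 0.0 kcal/mol to +0.9 kcal/mol: this step lies inside that span. A small median move, +0.3 kcal/mol: on a next step of this class computed alike allow for 0.6 kcal/mol around the barrier at M06-2X/def2-TZVP with the median added: so near the sum came to the barrier at ωB97M-V/def2-TZVP in eight of ten or more of these steps. For this step too the sum came within the allowance: 39.6 kcal/mol, 0.2 kcal/mol from its barrier at ωB97M-V/def2-TZVP.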